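How close does a forecast of this step come when it rests on the structures alone?

Begin with what the forecaster could see and what it could not. It had the reaction as drawn, `O=[N+]([O-])c1cccc([C:10]([CH:1]=[C:7]=[O:2])=[O:8])c1.C[CH:3]=[O:6]>>C[C@H:3]1[O:8][C:10](c2cccc([N+](=O)[O-])c2)=[CH:1][C:7](=[O:2])[O:6]1`, with the bonds that change marked. Every number of the calculation stayed hidden from it. As drawn, from left to right, this step is a [4+2] cycloaddition of an alpha-oxoketene with a carbonyl compound to a 1,3-dioxin-4-one. Partner A is `[O:2]=[C:7]=[CH:1][C:10](=[O:8])c1cccc([N+](=O)[O-])c1`, which bears C1, O2, C7, O8 and C10, and partner B is `C[CH:3]=[O:6]`, which bears C3 and O6.

Read partner A along its chain. O8 is the ketone oxygen on C10, C10 is joined to C1, C1 is joined to C7, and C7 carries O2 as the ketene end. The nitro group stands on the aryl ring attached to C10. In partner B, C3 carries the methyl group and O6 is the carbonyl oxygen. Two bonds form, O8-C3 and C7-O6. The drawn product holds a ring of six atoms.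

From there the forecaster reasoned forward. It judged C7 to be the most electrophilic site in the system. It thought the aryl ketone with its nitro group would sharpen that further. O6 should then add to C7 as a nucleophile, and that bond should be well developed at the transition state. The forecaster pictured O8 as a weakly nucleophilic carbonyl oxygen, and it expected O8-C3 to trail as a loose contact that would tighten only afterwards. From these two pictures it guessed a length for each new bond. The forecaster argued that the ketene should be highly reactive and that the stable ring should help, and it guessed a barrier on that footing. The forecaster concluded that one bond would be advanced and the other hardly begun, and that the transition state would be central.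

Now the calculation, geometry to begin with. The optimised saddle point has a single imaginary frequency of 114i cm-1 and an O8-C3 distance of 2.35 Å at the transition state. The forecast of 2.25 Å for O8-C3 was 0.10 Å too short, which counts as a hit. At the ketene carbon the new contact comes in at a C7-O6 distance of 2.08 Å. The forecast of 1.75 Å for C7-O6 was 0.33 Å too short. The path goes on to the finished ring. Its product end has an O8-C3 distance of 1.43 Å at the product end of the path and a C7-O6 distance of 1.38 Å.

The bond orders are of Wiberg's kind, in the IAO basis, at B3LYP-D3(BJ)/def2-SVP. On that measure the saddle point has an O8-C3 bond order of 0.09 at the transition state and a C7-O6 bond order of 0.21. Inside partner A the chain shows a C10-C1 bond order of 1.17, an O8-C10 bond order of 1.65 and a C1-C7 bond order of 1.48. Put as shares of the whole change, O8-C3 stands at 9% of its change in bond order, and C7-O6 stands at 21% of its change in bond order. The two forming bonds have made 15% of their change in bond order on average. The blind forecast that the transition state would be central does not hold: the transition state is early.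

The energies remain, and for them the level is ωB97M-V/def2-TZVP//B3LYP-D3(BJ)/def2-SVP in the gas phase and the energies are given in electronic energy, unless something else is named; a barrier is counted from the complex of the two partners. Preparation of the pair comes at the start, with 12.8 kcal/mol of electronic energy to distort partner A into its transition-state shape at B3LYP-D3(BJ)/def2-SVP in the gas phase. The other molecule takes 0.8 kcal/mol of electronic energy to distort partner B into its transition-state shape at B3LYP-D3(BJ)/def2-SVP in the gas phase. The partners then meet with an electronic interaction energy of -16.1 kcal/mol between the two distorted partners at the transition state at B3LYP-D3(BJ)/def2-SVP in the gas phase. The whole step comes to a reaction energy of -27.1 kcal/mol in electronic energy between the minima at the two ends of the path at ωB97M-V/def2-TZVP//B3LYP-D3(BJ)/def2-SVP in the gas phase. The climb to the saddle point is a barrier of 7.5 kcal/mol in electronic energy above the complex of the two partners at ωB97M-V/def2-TZVP//B3LYP-D3(BJ)/def2-SVP in the gas phase. The blind forecast of 12.0 kcal/mol for the barrier in electronic energy above the complex of the two partners at ωB97M-V/def2-TZVP//B3LYP-D3(BJ)/def2-SVP in the gas phase was 4.5 kcal/mol too high.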